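The nitrone `C=C/[CH:9]=[N+:5](/C)[O-:8]` carries a vinyl group on its carbon C9 and a methyl group on its nitrogen N5. C9 is doubly bonded to N5, which bears the formal positive charge, and O8 bears the formal negative charge. The alkyne `FC[C:1]#[CH:4]` has a triple bond between C1 and C4. A fluoromethyl group sits on C1, and C4 is the terminal carbon with its hydrogen.

The two ends of the nitrone can meet the two ends of the alkyne in two ways, and each way makes two new bonds. On the path named substituted carbon at oxygen, `C=C/[CH:9]=[N+:5](/C)[O-:8].FC[C:1]#[CH:4]>>C=C[C@H:9]1[N:5](C)[O:8][C:1](CF)=[CH:4]1`, C9-C4 forms and O8-C1 forms, giving `C=C[C@@H]1C=C(CF)ON1C`. On the path named substituted carbon at carbon, `C=C/[CH:9]=[N+:5](/C)[O-:8].FC[C:1]#[CH:4]>>C=C[C@@H:9]1[N:5](C)[O:8][CH:4]=[C:1]1CF`, C9-C1 forms and O8-C4 forms, giving `C=C[C@H:9]1[C:1](CF)=[CH:4][O:8][N:5]1C`. Each drawn product is a ring of five atoms. In both, the vinyl group stays on C9, C9-N5 drops to a single bond and C1-C4 drops to a double bond. C1, with its fluoromethyl group, sits next to O8 in one product and next to C9 in the other.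

Which way should the partners meet? From these structures the forecaster reasoned that C4 would be the slightly more electron-rich end of the alkyne and that C9 would seek that end. It reasoned that the pull of fluorine would make C1 the more electrophilic alkyne carbon and that O8 would seek it. The forecaster thought that the fluoromethyl group beside O8 would meet an atom with no substituent, while beside C9 it would meet the vinyl group. The forecaster expected that the substituted carbon at oxygen path would have the lower barrier.

Unless something else is named, barriers are counted from the separated molecules and given in electronic energy, in the gas phase, at ωB97M-V/def2-TZVP//B3LYP-D3(BJ)/def2-SVP. The blind forecast that the substituted carbon at oxygen path would have the lower barrier does not hold: the barrier in electronic energy above the separated molecules at ωB97M-V/def2-TZVP//B3LYP-D3(BJ)/def2-SVP in the gas phase on the substituted carbon at carbon path, 11.1 kcal/mol, and that on the substituted carbon at oxygen path, 11.6 kcal/mol, are about the same.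

How wide is the gap between the two barriers? The barrier in electronic energy above the separated molecules at ωB97M-V/def2-TZVP//B3LYP-D3(BJ)/def2-SVP in the gas phase of the substituted carbon at oxygen path and that of the substituted carbon at carbon path lie 0.5 kcal/mol apart, which counts as about the same. The substituted carbon at carbon path and the substituted carbon at oxygen path lie too close to name a winner.

The two transition states come next. The charges are IAO charges and the bond orders are of Wiberg's kind, in the IAO basis, at B3LYP-D3(BJ)/def2-SVP. Where do the saddle points lie along the way from the separated molecules to the ring? The transition state is early in both paths. The two paths are about the same in the mean share of their change in bond order that the two forming bonds have made, the charge on C9 and the synchronicity, all at the transition state. One pair of new bonds can also be set against each other directly. At the transition state of the substituted carbon at carbon path, O8-C4 and C9-C1 are about equally far along.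

The alkyne carbons are the next place to look, each with O8 beside it. At one saddle point the calculation finds a charge of 0.01 e on C1 at the transition state of the substituted carbon at oxygen path and a charge of -0.26 e on C4, along with a charge of -0.43 e on O8. Across the fork stand a charge of -0.13 e on C1 at the transition state of the substituted carbon at carbon path and a charge of -0.14 e on C4, along with a charge of -0.41 e on O8.

What of the two rings once they are closed? The reaction energy in electronic energy between the separate, relaxed molecules of the two sides at ωB97M-V/def2-TZVP//B3LYP-D3(BJ)/def2-SVP in the gas phase on the substituted carbon at carbon path, -48.3 kcal/mol, and that on the substituted carbon at oxygen path, -47.5 kcal/mol, are about the same.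

One further comparison stands on the same two saddle-point structures. The barrier in electronic energy above the separated molecules at B3LYP-D3(BJ)/def2-SVP in the gas phase on the substituted carbon at oxygen path, 8.0 kcal/mol, is higher than that on the substituted carbon at carbon path, 6.9 kcal/mol.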